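A forecaster who is shown this step sees two reactants, `[C-]#[O+]` and `CN(O)/C(N)=N\N`, one product, `CN(O)C(=O)/C(N)=N\N`, and the list of bonds that change. No energy, no length and no bond order of the saddle point was available to it. The labelled reaction is `[C-:6]#[O+:2].C[N:8](O)/[C:5](N)=N\N>>C[N:8](O)[C:6](=[O:2])/[C:5](N)=N\N`. Read off the drawing, the carbon atom C6 of the small reactant is placed between N8 and C5. C6-C5 forms, N8-C6 forms, and N8-C5 breaks. The three reacting atoms make a ring of three at the transition state. N8 carries a methyl group and a hydroxyl group. C5 carries an amino group and is doubly bonded to a nitrogen atom that bears a further amino group.

The forecaster reasoned that one carbon atom could make both new bonds in a single event. It reasoned that a ring of three atoms is geometrically tight, and, mistakenly, that the diatomic reactant would have to bend, though a diatomic molecule has no bond angle to bend. The barrier was therefore expected to be large. The forecaster thought that N8-C5 has some double-bond character through conjugation in the reactant, and that this bond would resist breaking. To the forecaster this was a second ground for a large barrier. On the position of the saddle point the forecaster argued from two opposing effects. It expected a release of energy from the new carbonyl group and the new carbon-carbon bond, and it thought that this would place the saddle point nearer the reactant side. It thought that the need to stretch N8-C5 would push the position back. The forecaster concluded that the transition state would be central. It pictured C6-C5 as partly made at a long distance, and it pictured N8-C5 as stretched beyond its reactant length but not broken.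

The geometry comes next. The calculation gives C6-C5 at 1.61 Å and N8-C6 at 1.88 Å and N8-C5 at 1.85 Å at the transition state. A word on terms: by bond order is meant the Wiberg bond order in the IAO basis, by charge the IAO charge, at B3LYP-D3(BJ)/def2-SVP on the data set's geometries. At the saddle point the calculation finds C6-C5 with a bond order of 0.73 at the transition state, N8-C6 with a bond order of 0.51 and N8-C5 with a bond order of 0.50. On how much of its change each of the three has made: C6-C5 has made 75% of its change in bond order, N8-C6 has made 41% of its change in bond order, and N8-C5 has made 54% of its change in bond order. On the two new bonds: C6-C5 is further along than N8-C6 at the transition state. For the average, the three forming and breaking bonds have made 57% of their change in bond order on average at the transition state, and the calculation gives a synchronicity of 0.84 at the transition state. For the carbon-oxygen bond the calculation finds C6-O2 with a bond order of 2.01 at the transition state.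

The energies need a convention: what follows is electronic energy at B3LYP-D3/TZVP in the gas phase wherever nothing else is named, with each barrier counted from the separate reactants, each as the data set optimised it on its own. Bond orders and charges are ours, at B3LYP-D3(BJ)/def2-SVP on the geometries of the RGD1 data set; the energies are that set's own, at B3LYP-D3/TZVP; the set assigned the saddle point to this reaction with a trained classifier, and it reports no path followed from it at a DFT level. The calculation gives a 60.5 kcal/mol barrier in electronic energy at B3LYP-D3/TZVP in the gas phase (above the separate reactants, each as the data set optimised it on its own). For the balance of the two sides it gives a reaction energy of -21.6 kcal/mol in electronic energy at B3LYP-D3/TZVP in the gas phase (between the molecules of the two sides, each as the data set optimised it on its own). For the way back it gives a reverse barrier in electronic energy at B3LYP-D3/TZVP in the gas phase (above the product as the data set optimised it on its own) that comes to 82.1 kcal/mol.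

The verdicts can be taken item by item. On the position of the saddle point: the blind forecast that the transition state would be central holds: the saddle point is central. On the breaking bond: the blind forecast of 1.88 Å for N8-C5 at the transition state is 0.03 Å longer than the calculated value and counts as a hit. On the new carbon-carbon bond: the forecast of 2.05 Å for C6-C5 is 0.44 Å longer than the calculated value. On the barrier: the blind forecast of 47.0 kcal/mol for the barrier in electronic energy at B3LYP-D3/TZVP in the gas phase (above the separate reactants, each as the data set optimised it on its own) lies 13.5 kcal/mol under the calculated value.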